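The bonds to be made in `C/[N+:5]([CH2-:7])=[CH:1]/C#N.CN(C)C(=O)[CH:6]=[CH2:8]>>CN(C)C(=O)[C@@H:6]1[CH2:7][N:5](C)[C@H:1](C#N)[CH2:8]1` are C1-C8 and C7-C6. As drawn, from left to right, this step is a 1,3-dipolar cycloaddition of an azomethine ylide to an alkene.

What are the two molecules on the left? The ylide `C/[N+:5]([CH2-:7])=[CH:1]/C#N` has N5 as its middle atom: N5 bears the positive formal charge, a methyl group, a double bond to C1 and a single bond to C7. C7 is a methylene end with the negative formal charge. The alkene `CN(C)C(=O)[CH:6]=[CH2:8]` has its double bond between C6 and C8.

What sits at the reacting atoms? C1 carries a cyano group and one hydrogen. C6 carries a dimethylamide group, joined through its carbonyl carbon, and one hydrogen. C7 and C8 each carry two hydrogens.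

What stands on the right? There is one molecule, `CN(C)C(=O)[C@@H:6]1[CH2:7][N:5](C)[C@H:1](C#N)[CH2:8]1`, with a five-membered ring that holds one nitrogen. Its ring runs from N5 to C1, on to C8, C6 and C7, and back to N5. N5 now has three single bonds and no formal charge, and C1 and C6 are drawn as stereocentres.

Which bonds are gone? C8-C6 drops to a single bond, and N5 and C1 are joined by a single bond in place of a double one. No pair of atoms bonded on the left is parted on the right.

By reaction energy is meant the difference between the separate, relaxed molecules of the two sides; the two levels differ in how the energy is computed, not in the structures: the geometries are those of B3LYP-D3(BJ)/def2-SVP; the energies are electronic, in the gas phase. At B3LYP/def2-SVP this step's reaction energy is -48.8 kcal/mol; at B3LYP-D3(BJ)/def2-SVP it is -57.0 kcal/mol, a shift of -8.2 kcal/mol. Within the class, over 449 counted steps, the shift has its median at -8.0 kcal/mol; -9.3 kcal/mol to -6.5 kcal/mol holds eight of ten; this step is among those counted and lies inside that span. For a further step of this class, the class's rule gives that step's reaction energy at B3LYP-D3(BJ)/def2-SVP as the one at B3LYP/def2-SVP less 8.0 kcal/mol, usually to within 1.5 kcal/mol, that span's farthest reach from its median; the margin is on the shift between the two levels alone, not on how accurate either level is. Applied to this step, the rule turns -48.8 kcal/mol into -56.8 kcal/mol (less 8.0 kcal/mol); the value computed at B3LYP-D3(BJ)/def2-SVP is -57.0 kcal/mol; the two values lie 0.2 kcal/mol apart, inside the margin.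

How often such an estimate holds was counted on some computed cases of the class; for further cases it may hold less often.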